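`C[N-:7][N+:9]#[C:8]C(F)(F)F.Fc1ccccc1C[C:3]#[CH:4]`

A trifluoromethyl group sits on C8 and a methyl group on N7 of `C[N-:7][N+:9]#[C:8]C(F)(F)F`, an open chain of three atoms, C8, N9 and N7, with N9 in the middle bearing no group of its own. As drawn, C8 is triple-bonded to N9, N9 carries a formal positive charge and N7 carries a formal negative charge. The partner, `Fc1ccccc1C[C:3]#[CH:4]`, ends in a carbon-carbon triple bond. Its outer carbon, C4, bears a hydrogen. Its inner carbon, C3, bears a methylene group, and that methylene group leads on to a benzene ring with a fluorine on the ring carbon next to the point of attachment.

The two molecules join at both ends of the chain: C8 bonds to C3, forming C8-C3, and N7 bonds to C4, forming N7-C4. C8-N9 and C3-C4, each drawn triple in the starting molecules, are no longer triple bonds. The product is `C[n:7]1[n:9][c:8](C(F)(F)F)[c:3](Cc2ccccc2F)[cH:4]1`, and what is new in it is a five-membered ring with two neighbouring nitrogens. The trifluoromethyl group and the methylene group now stand on neighbouring ring carbons, and the hydrogen of C4 stands on the ring carbon next to the methyl-bearing nitrogen.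

This reaction's class has a card (a summary in numbers, counted over reactions of one class), which rests on 31 reactions of our own computing; each is, as drawn, a 1,3-dipolar cycloaddition of a nitrile imine to an alkyne; without exception they pair a nitrile imine with a terminal alkyne; for each the path counted is the one that bonds the substituted carbon of the alkyne to the carbon end of the dipole. Energies are electronic energies at ωB97M-V/def2-TZVP//B3LYP-D3(BJ)/def2-SVP in the gas phase; a barrier counts from the complex of the two partners. The card's barriers: median 12.0 kcal/mol; eight in ten from 9.3 kcal/mol to 14.0 kcal/mol. The card's test on itself: each member is left out in turn and given the median of the others; the mean absolute error is 1.7 kcal/mol, and 65% of the estimates lie within two kcal/mol. The card's estimate for this reaction, made without it, comes to 11.9 kcal/mol. The calculation on this reaction itself puts the barrier at 14.9 kcal/mol. The range of eight in ten of the card's barriers has this one over its upper end. The estimate missed by 3.0 kcal/mol, too low; that is larger than the card's mean error of 1.7 kcal/mol. At the saddle point, for C8-C3 the card's middle eight tenths run from 2.32 Å to 2.47 Å, the card's estimate is 2.37 Å, the calculated length 2.38 Å; for N7-C4 the card's middle eight tenths run from 2.27 Å to 2.48 Å, the card's estimate is 2.39 Å, the calculated length 2.37 Å.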